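Notes on `c1cc([C:2]2=[CH:1][C@@H:6]3O[C@H:3]2[CH:9]=[CH:8]3)co1`, groups first: C2 carries a furan ring, bound through that ring's beta carbon, and C1 next to it carries one hydrogen. C3 and C6 carry one hydrogen each, and a single oxygen bridges them. The full step as drawn is `c1cc([C:2]2=[CH:1][C@@H:6]3O[C@H:3]2[CH:9]=[CH:8]3)co1>>o1[cH:3][cH:9][cH:8][cH:6]1.c1cc([C:2]#[CH:1])co1`. The step drawn here, read from left to right, is a retro-Diels-Alder loss of an alkyne from a 7-oxanorbornadiene to a furan.

The left side is one bicyclic molecule: a six-membered carbon ring with an oxygen bridge across it and two ring double bonds. Those double bonds are C1-C2 and C9-C8. The right side is two molecules. One is furan, `[cH:8]1[cH:9][cH:3]o[cH:6]1`, its ring made of C3, C9, C8, C6 and the former bridge oxygen. The other is the terminal alkyne `[CH:1]#[C:2]c1ccoc1`, with the furan ring on C2 and a hydrogen on C1. Two bonds break: C3-C2 and C6-C1. No bond on the right joins atoms that were apart on the left. C3-C9 rises to a double bond, C8-C6 rises to a double bond, and C9-C8 drops to a single bond. C1-C2 is drawn double on the left and triple on the right.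

The energies are electronic, in the gas phase; one set of geometries, optimised at B3LYP-D3(BJ)/def2-SVP, serves both levels; each reaction energy is taken between the separate, relaxed molecules of the two sides. This step's reaction energy reads 10.0 kcal/mol at M06-2X/def2-TZVP and 14.5 kcal/mol at ωB97M-V/def2-TZVP: a shift of +4.5 kcal/mol. For this class (242 counted steps), the median shift is +4.5 kcal/mol and eight of ten fall between +3.7 kcal/mol and +5.5 kcal/mol; this step is among those counted and lies inside that span. For a further step in this class, the estimate of the reaction energy at ωB97M-V/def2-TZVP is the value at M06-2X/def2-TZVP plus 4.5 kcal/mol, usually to within 1.0 kcal/mol, as far as that span reaches from the median; such a margin covers the move from one level to the other and says nothing of the error left at the second. On this step 10.0 kcal/mol plus 4.5 kcal/mol gives 14.5 kcal/mol, which is the value computed at ωB97M-V/def2-TZVP to the tenth.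

How often such an estimate holds was counted on some computed cases of the class; for further cases it may hold less often.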